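I start from the drawing. `C[c:7]1[n:8][n:9][cH:2][n:11][n:3]1.CO/[CH:10]=[CH:5]/C#N>>CO[C@H:10]1[C@H:2]2[N:9]=[N:8][C@:7](C)([N:3]=[N:11]2)[C@@H:5]1C#N`

The ring on the left is six-membered and holds four nitrogens. C7 carries the methyl group and has N3 and N8 as neighbours. C2 carries a hydrogen and has N9 and N11 as neighbours. In the alkene, C10 carries the methoxy group and C5 carries the cyano group. I pair the atoms next. C5 goes to C7. C10 goes to C2. Two bonds form: C7-C5 and C2-C10. C5-C10 drops to a single bond. N3-N11 rises to a double bond, and N8-N9 rises to a double bond. The product is bridged, with C2 and C7 at the bridgeheads.

As drawn, from left to right, this step is a Diels-Alder reaction of an azine with an alkene or allene.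

I take the geometries as given: the saddle point and the minima on both sides were optimised at B3LYP-D3(BJ)/def2-SVP. Every other level is a single point on those geometries. How high is the barrier at each level? And how far apart do the values lie?

What follows is electronic energy at B3LYP-D3(BJ)/def2-SVP in the gas phase, with each barrier counted from the separated molecules, wherever nothing else is named. I begin with the level of the geometries, where the calculation finds a barrier of 18.3 kcal/mol at B3LYP-D3(BJ)/def2-SVP in the gas phase, in electronic energy, above the separated molecules. I take the first single point and get a barrier of 19.2 kcal/mol at M06-2X/6-311+G(d,p)//B3LYP-D3(BJ)/def2-SVP in the gas phase, in electronic energy, above the separated molecules. The second single point brings a barrier of 17.8 kcal/mol at PBE0-D3(BJ)/def2-TZVP//B3LYP-D3(BJ)/def2-SVP in the gas phase, in electronic energy, above the separated molecules.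

Now I turn to the far end of the path. Where does the bridged product lie against the two starting molecules? I begin again with the level of the geometries and note a reaction energy of -8.5 kcal/mol at B3LYP-D3(BJ)/def2-SVP in the gas phase, in electronic energy, between the separate, relaxed molecules of the two sides. The first single point yields a reaction energy of -14.0 kcal/mol at M06-2X/6-311+G(d,p)//B3LYP-D3(BJ)/def2-SVP in the gas phase, in electronic energy, between the separate, relaxed molecules of the two sides. From the second I take a reaction energy of -14.2 kcal/mol at PBE0-D3(BJ)/def2-TZVP//B3LYP-D3(BJ)/def2-SVP in the gas phase, in electronic energy, between the separate, relaxed molecules of the two sides.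

Back to the barrier. I set each single point against the level of the geometries, in the same order. How far apart are the values for the first pair? In electronic energy in the gas phase, the change from B3LYP-D3(BJ)/def2-SVP to M06-2X/6-311+G(d,p)//B3LYP-D3(BJ)/def2-SVP moves the barrier, counted from the separated molecules, by 0.9 kcal/mol: the two values count as about the same. I ask the same of the second pair. In electronic energy in the gas phase, the change from B3LYP-D3(BJ)/def2-SVP to PBE0-D3(BJ)/def2-TZVP//B3LYP-D3(BJ)/def2-SVP moves the barrier, counted from the separated molecules, by 0.5 kcal/mol: the two values count as about the same.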